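Bonds to make and break in `C=[CH:7]/[C:3](N)=[CH:1]\N>>C=[C:7]1[CH:1](N)[CH:3]1N`: C3-H7 and C1-C7 form, C7-H7 breaks. A class here gathers steps in which the same bonds change; in this step a carbon-carbon bond forms, a carbon-hydrogen bond forms, a carbon-hydrogen bond breaks and a carbon-carbon double bond becomes a single bond; its fellow members are steps that start from one molecule, from a public data set, recomputed here. In the steps of one class the same bonds change and the same ones share an atom; the members have at most 9 non-hydrogen atoms.

Note to self on the drawing. The reactant is an open-chain diene carrying two amino groups. Its chain runs from a terminal methylene through C7 and C3 to C1. C7 holds H7 and is double-bonded to that methylene. C3 holds one amino group and no hydrogen. C1 holds the other amino group and one hydrogen, and it is double-bonded to C3. C7 and C1 are both neighbours of C3, so the new C1-C7 bond closes a ring. H7 shifts from C7 to its neighbour C3, and C3-C1 drops to a single bond. At the saddle point the reacting atoms form a ring of four atoms: C3, C1, C7 and H7. The product is a methylenecyclopropane, a three-membered carbon ring with an exocyclic double bond at C7. In it C7 bears no hydrogen, C3 bears the former H7 and an amino group, and C1 bears one hydrogen and an amino group.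

Geometries from B3LYP-D3(BJ)/def2-SVP; on them electronic energies in the gas phase, barriers from the minimum at the reactant end of the path. +0.4 kcal/mol: by so much this step's barrier moves from B3LYP/def2-SVP, 89.7 kcal/mol, to B3LYP-D3(BJ)/def2-SVP, 90.1 kcal/mol. Of its class 53 steps are computed alike: for them that move has a median of +0.1 kcal/mol, and eight of ten lie between -0.6 kcal/mol and +0.7 kcal/mol: this step lies inside that span. In the median the class hardly moves, by +0.1 kcal/mol: what matters is the allowance; the barrier at B3LYP-D3(BJ)/def2-SVP of a next step computed alike is estimated by its barrier at B3LYP/def2-SVP with the class's median added, give or take 0.7 kcal/mol: of the steps counted, eight of ten or more bear that out. On this step itself the barrier at B3LYP/def2-SVP lies 0.4 kcal/mol from the one at B3LYP-D3(BJ)/def2-SVP; the median added brings it to 89.8 kcal/mol, 0.3 kcal/mol away: within the allowance. This step is one of the 53 steps counted.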